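Let us begin with the ring of atoms in which the bonds change, and we put the whole reaction on the board so that we can walk round it: `C[C:1]([O:5][CH2:8][C:2](CC#N)=[CH2:7])=[S:6]>>C[C:1](=[O:5])[S:6][CH2:7][C:2](CC#N)=[CH2:8]`. Starting at sulfur, we go S6, C1, O5, C8, C2, C7, and a new bond from C7 to S6 closes a ring of six atoms. Outside that ring, C1 carries a methyl group, and C2 carries a methylene arm that ends in the cyano group. The step drawn here, read from left to right, is a concerted [3,3] rearrangement of an O-allylic thiono compound to the S-allylic thiolo compound. Reading the two drawings against each other, we see that S6-C7 forms and O5-C8 breaks. C1-O5 rises to a double bond and S6-C1 drops to a single bond. On the other side of the ring, C8-C2 rises to a double bond and C2-C7 drops to a single bond. At the saddle point the calculation has these six atoms in a chair.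

Two things stay open. How high is this saddle point above the reactant? And when a colleague quotes the barrier, which number is meant, and how far apart do the candidates stand?

We fix our terms before we write anything down. The setting, unless another is named: electronic energy, ωB97M-V/def2-TZVP//B3LYP-D3(BJ)/def2-SVP, the gas phase; a barrier is measured from the reactant at its lowest located minimum. In those terms the rearrangement has a 34.0 kcal/mol barrier in electronic energy above the reactant at its lowest located minimum at ωB97M-V/def2-TZVP//B3LYP-D3(BJ)/def2-SVP in the gas phase.

Now we walk from one kind of energy to the next, keeping the same saddle point and the same reactant throughout. With the zero-point vibrations included, the step shows a 31.8 kcal/mol barrier in electronic energy with zero-point energy above the reactant at its lowest located minimum at ωB97M-V/def2-TZVP//B3LYP-D3(BJ)/def2-SVP in the gas phase. Enthalpy is our next stop, with a 31.9 kcal/mol barrier in enthalpy above the reactant at its lowest located minimum at ωB97M-V/def2-TZVP//B3LYP-D3(BJ)/def2-SVP in the gas phase. The free energy of activation is the free energy of the saddle point minus that of the reactant, each taken at the chosen temperature and standard state. With every mode treated as harmonic, the step has a 31.2 kcal/mol barrier in free energy (harmonic, 1 atm) above the reactant at its lowest located minimum at ωB97M-V/def2-TZVP//B3LYP-D3(BJ)/def2-SVP in the gas phase. Handling the low modes after Grimme, we write down a 31.6 kcal/mol barrier in free energy (low modes after Grimme, 1 atm) above the reactant at its lowest located minimum at ωB97M-V/def2-TZVP//B3LYP-D3(BJ)/def2-SVP in the gas phase.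

The standard state is the remaining entry on our list. The harmonic treatment now gives a 31.2 kcal/mol barrier in free energy (harmonic, 1 M) above the reactant at its lowest located minimum at ωB97M-V/def2-TZVP//B3LYP-D3(BJ)/def2-SVP in the gas phase. The low modes after Grimme give a 31.6 kcal/mol barrier in free energy (low modes after Grimme, 1 M) above the reactant at its lowest located minimum at ωB97M-V/def2-TZVP//B3LYP-D3(BJ)/def2-SVP in the gas phase.

Where does the step lead? The path ends with a -12.9 kcal/mol reaction energy in electronic energy between the minima at the two ends of the path at B3LYP-D3(BJ)/def2-SVP in the gas phase. It also carries a -14.0 kcal/mol reaction energy in electronic energy between the minima at the two ends of the path at ωB97M-V/def2-TZVP//B3LYP-D3(BJ)/def2-SVP in the gas phase.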